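Four carbons in a row, and the ends must meet. That is what the forecaster thought on seeing `C/[C:8]([C:6](N)=[C:1]=O)=[CH:2]/N` beside `C[C:8]1=[C:6](N)[C:1](=O)[C@H:2]1N`. I take the same starting point and read the drawing myself.

C1 is the ketene carbon, carrying the oxygen. C6 sits next to it and bears an amino group. C8 carries the methyl group. C2 is the far end of the chain, with a hydrogen and the second amino group. In the product these four carbons are a ring of four atoms. So C2-C1 forms. C6-C1 drops to a single bond. C6-C8 rises to a double bond. C8-C2 drops to a single bond. That is the whole change.

Now the forecaster's line of thought. The forecaster mistakenly reasoned that the amino group on C2 should make this carbon a nucleophilic terminus, whereas an enamine is nucleophilic at the other carbon of its double bond, here C8. It reasoned that C1 would be the electrophilic site of the ketene, so, on its view of C2, the closure should get a push-pull character that would ease the climb. The forecaster thought that the amino group on C6 would blunt C1 somewhat and would steady the open form, which should push the climb back up again, but it was probably mistaken about the steadying, since an amino substituent usually destabilises a ketene. On balance it expected the easing effect to outweigh the other. The forecaster argued that the new bond should begin to form while the two ends were still apart, with the rest of the reorganisation expected to come behind the top. It therefore expected a reactant-like geometry at the top.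

I go to the geometry. The calculation locates a saddle point with a single imaginary frequency of 504i cm-1, and the path runs in one stage. How close are the two ends there? The calculation gives a C2-C1 distance of 2.21 Å at the transition state, and for the finished ring a C2-C1 distance of 1.57 Å at the product end of the path. On this distance: the blind forecast of 2.12 Å for C2-C1 at the transition state was 0.09 Å too short, which counts as a hit.

Next question: how much bond is there at that point? A convention before I go on: by bond order is meant the Wiberg bond order in the IAO basis, by charge the IAO charge, at B3LYP-D3(BJ)/def2-SVP. The calculation gives a bond order of 0.36 for C2-C1 at the transition state. Around the ring it gives a bond order of 1.31 for C6-C1, a bond order of 1.28 for C6-C8 and a bond order of 1.31 for C8-C2. As a share of the way, C2-C1 has made 38% of its change in bond order. On where the saddle point sits along the path: the blind forecast that the transition state would be early holds: the saddle point is early.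

The energies remain. A convention here as well: the level is ωB97M-V/def2-TZVP//B3LYP-D3(BJ)/def2-SVP in the gas phase and the energies are given in electronic energy, unless something else is named; a barrier is counted from the minimum at the reactant end of the path. From end to end the calculation gives a -13.0 kcal/mol reaction energy in electronic energy between the minima at the two ends of the path at ωB97M-V/def2-TZVP//B3LYP-D3(BJ)/def2-SVP in the gas phase. And how high is the top? The calculation gives a barrier in electronic energy above the minimum at the reactant end of the path at ωB97M-V/def2-TZVP//B3LYP-D3(BJ)/def2-SVP in the gas phase that comes to 28.5 kcal/mol. On this height: the blind forecast of 14.0 kcal/mol for the barrier in electronic energy above the minimum at the reactant end of the path at ωB97M-V/def2-TZVP//B3LYP-D3(BJ)/def2-SVP in the gas phase was 14.5 kcal/mol too low.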